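Study notes, one step to keep: `C/[CH:6]=[N:8]\[C:1](C)(O)[NH:2]C>>C[CH:6](/[N:8]=[C:1](\C)O)[NH:2]C`.

The forecaster pictured a migration of the methylamino nitrogen N2 from C1 over to C6, with N2 bridging the two carbons. Reading the drawing myself: in the reactant, C1 carries the hydroxyl group, a methyl group, N2 and N8, and N8 is double-bonded to C6, which carries the other carbon-side methyl group. In the product, N2 sits on C6, N8 is double-bonded to C1, and the hydroxyl and methyl groups stay on C1. So N2-C6 forms, C1-N2 breaks, C6-N8 drops to a single bond and C1-N8 rises to a double bond. The reacting atoms C1, N2, C6 and N8 form a ring of four atoms at the transition state.

The forecaster reasoned that a shift of this kind across a pi bond would normally be costly. The lone pair on N2 should feed the emptying orbital at C6 while C1-N2 breaks. The hydroxyl oxygen on C1 should help the double-bond character developing there. Both effects were expected to bring the barrier below that of a purely hydrocarbon shift. The forecaster reasoned that the four-membered ring and the poor overlap of the bridge would still cost a good deal of energy.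

For the shape of the saddle point, the forecaster judged the two ends similar in energy, with a hemiaminal beside an imine on one side and an aminal beside an imidic acid on the other. It concluded that making and breaking should be roughly balanced, so it expected a central transition state. The forecaster expected the breaking C1-N2 to stay somewhat shorter than the forming N2-C6. It reasoned that the bond being lost was the more polarised one and would stretch a little less.

On to the calculation, where what follows is electronic energy at ωB97M-V/def2-TZVP on geometries from B3LYP-D3(BJ)/def2-SVP in the gas phase wherever nothing else is named, with each barrier counted from the minimum at the reactant end of the path. How high is the pass? In the calculation, the barrier in electronic energy above the minimum at the reactant end of the path in the gas phase, always with the saddle point and the minima on both sides as optimised at B3LYP-D3(BJ)/def2-SVP, comes to 50.8 kcal/mol at B3LYP-D3(BJ)/def2-SVP, 52.1 kcal/mol at M06-2X/def2-TZVP and 50.5 kcal/mol at ωB97M-V/def2-TZVP. The blind forecast of 38.0 kcal/mol for the barrier in electronic energy above the minimum at the reactant end of the path at ωB97M-V/def2-TZVP//B3LYP-D3(BJ)/def2-SVP in the gas phase lies 12.5 kcal/mol under the calculated value.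

Now the geometry. The new bond comes out with N2-C6 measuring 1.46 Å at the product end of the path, and the saddle point has N2-C6 measuring 1.86 Å at the transition state. The forecast of 2.02 Å for N2-C6 is 0.16 Å longer than the calculated value. The breaking bond starts from C1-N2 measuring 1.45 Å at the reactant end of the path, and the optimised saddle point has C1-N2 measuring 1.60 Å at the transition state. The forecast of 1.95 Å for C1-N2 is 0.35 Å longer than the calculated value.

How far has each bond come? Here the bond orders are of Wiberg's kind, in the IAO basis and the charges are IAO charges, at B3LYP-D3(BJ)/def2-SVP. The saddle point carries N2-C6 with a bond order of 0.54 at the transition state and C1-N2 with a bond order of 0.80. Around N8 it carries C6-N8 with a bond order of 1.34 and C1-N8 with a bond order of 1.09. For the charges, the calculation pairs N2 with a charge of -0.41 e at the reactant end of the path with N2 with a charge of -0.28 e at the transition state. The receiving carbon has C6 with a charge of 0.06 e at the reactant end of the path and C6 with a charge of 0.18 e at the transition state.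

Progress along the path comes next: N2-C6 has made 54% of its change in bond order, while C1-N2 has made 20% of its change in bond order. Making and breaking are thus less balanced than the forecaster expected, with making ahead. The two forming and breaking bonds have made 37% of their change in bond order on average, with a synchronicity of 0.54 at the transition state. The motion across the saddle point appears as a single imaginary frequency of 527i cm-1. Of the stretching of the two forming and breaking bonds in the imaginary mode, N2-C6 makes up 96%. Along the path N2-C6 changes before C1-N2, and the path has a single stage.

Where the saddle point sits on the path: the blind forecast that the transition state would be central does not hold: the transition state is early.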